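Here is today's case, so read it with me: `c1(cc(F)ccc1)[C:9](=O)/[CH:3]=[CH:6]/CCc1ccccc1.C[S-:1]>>c1cc(ccc1)CC[C@H:6](/[CH:3]=[C:9](/[O-])c1cc(ccc1)F)[S:1]C`. At first sight the forecaster thought that the soft sulfur S1 would attack the beta carbon C6 of an aryl enone and give an enolate. This is a conjugate addition of a thiolate to an unsaturated carbonyl compound. The forecaster was shown the drawings, the changing bonds, the method and what was asked, but no number.

Look at the drawing with that in mind. In the reactants S1 carries the negative charge, C6 carries the chain that ends in a phenyl ring, and C9 carries the carbonyl oxygen and the fluorinated ring. In the product the new bond C6-S1 forms, C3-C6 becomes single, C9-C3 turns into a double bond, the carbonyl double bond becomes single, and the negative charge sits on the oxygen on C9.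

What about the barrier? The forecaster pictured the bare anion held in contact with the substrate in the gas phase. It reasoned that the barrier would include the loss of those contacts. The addition itself should have only a small intrinsic barrier. It reasoned that a polarizable thiolate with well stabilized charge would not be strongly driven to add. The alkyl chain on C6 should hinder that carbon somewhat and donate a little electron density, and both effects should raise the barrier slightly.

And the new bond? The forecaster reasoned that the forming C6-S1 separation would be long at the transition state because it pictured a large sulfur with a soft interaction. The forecaster concluded with one figure for the barrier and one for that separation.

Now you can open the calculation. The origin of both geometries and energies is OrbMol v2, which is a neural network potential. The potential aims to copy ωB97M-V/def2-TZVPD. A small network taught on similar steps at the potential's target DFT level corrected both geometries and energies. Barriers count from the complex of the two partners, in gas-phase electronic energy.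

So how high is the barrier? The computation returns a 7.3 kcal/mol barrier. The blind guess of 8.0 kcal/mol for the barrier ended up 0.7 kcal/mol too high. One conformer and arrangement of the partners was followed, and a lower one is not ruled out.

Set the two sides of the drawing against each other and you get an energy change of -0.8 kcal/mol between the two end minima.

Turn to the bonds. The charges and the Wiberg bond orders are those of GFN2-xTB. You find C6-S1 with a bond order of 0.30 at the saddle, C3-C6 with a bond order of 1.59 and C9-C3 with a bond order of 1.18.

And the charge on each partner? The methanethiolate has given up electron density at the saddle point, and the substrate has taken up electron density at the saddle point.

What about the length of the new bond? You read C6-S1 measuring 1.89 Å at the end of the path and C6-S1 measuring 2.65 Å at the transition state. The forecast of 2.42 Å for C6-S1 ended up 0.23 Å too short. The saddle point lies below the separated partners.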